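Look first at what is drawn, because you can read a good deal off it: `c1coc(/[CH:1]=[CH:8]/[CH:2]=[CH2:6])c1.FC(F)[CH:5]=[O:4]>>FC(F)[C@H:5]1[CH2:6][CH:2]=[CH:8][C@H:1](c2ccco2)[O:4]1` and `C[Si](C)(C)/[CH:1]=[CH:8]/[CH:2]=[CH2:6].FC(F)[CH:5]=[O:4]>>C[Si](C)(C)[C@@H:1]1[CH:8]=[CH:2][CH2:6][C@@H:5](C(F)F)[O:4]1`. Which groups sit on the reacting atoms? The diene end C1 carries the group that varies, a 2-furyl ring in one member and a trimethylsilyl group in the other. The change stands directly on C1, an atom that takes on a new bond, to O4. At the opposite end of the diene, C6 carries only hydrogens and meets C5, the aldehyde carbon, which bears the difluoromethyl group. Two bonds form, C6-C5 and C1-O4. In the drawing, C2-C8 rises to a double bond and C1-C8, C2-C6 and C5-O4 drop to single bonds. The product, `FC(F)[C@H]1CC=C[C@H](c2ccco2)O1` in the 2-furyl case, holds a ring of six atoms.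

What should you make of that change before any energy is known? The forecaster reasoned that the two fluorines would make the carbonyl carbon strongly electrophilic. It expected positive charge to gather at C1 and negative charge on the oxygen, and it concluded that the group on C1 would control the barrier. The furan ring should spread that positive charge and should strengthen the diene as a donor toward the carbonyl. The forecaster argued that silicon attached directly to C1 would give that centre little help. The forecaster expected the 2-furyl member to have the lower barrier, and it guessed how wide the gap would be.

What follows is electronic energy at ωB97M-V/def2-TZVP on geometries from B3LYP-D3(BJ)/def2-SVP in the gas phase, with each barrier counted from the separated molecules, wherever nothing else is named. The blind forecast that the 2-furyl member would have the lower barrier holds: the barrier in electronic energy above the separated molecules at ωB97M-V/def2-TZVP//B3LYP-D3(BJ)/def2-SVP in the gas phase for the trimethylsilyl member, 18.2 kcal/mol, is higher than that for the 2-furyl member, 17.1 kcal/mol. For the size of the gap, the blind forecast of 3.0 kcal/mol for the gap by which the 2-furyl member would lie below the other, both barriers taken in electronic energy above the separated molecules at ωB97M-V/def2-TZVP//B3LYP-D3(BJ)/def2-SVP in the gas phase, came out 1.9 kcal/mol too large, which counts as a hit. Stated from one member to the other, the barrier in electronic energy above the separated molecules at ωB97M-V/def2-TZVP//B3LYP-D3(BJ)/def2-SVP in the gas phase of the trimethylsilyl member lies 1.1 kcal/mol above that of the 2-furyl member.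

Now you have two transition states in front of you, and you should take them bond by bond. Bond orders are Wiberg bond orders in the IAO basis and charges are IAO charges, at B3LYP-D3(BJ)/def2-SVP. The varied group sits on C1. The bond to ask about next is C1-O4. How long is it? C1-O4 at the transition state of the 2-furyl member, 2.26 Å, is longer than that bond at the transition state of the trimethylsilyl member, 2.15 Å. And C6-C5, at the other end of the diene? C6-C5 at the transition state of the 2-furyl member, 1.93 Å, is shorter than that bond at the transition state of the trimethylsilyl member, 2.03 Å. What about progress within a single structure? At the transition state of the 2-furyl member, C6-C5 is further along than C1-O4. As for the position along the path, the transition state is early in both members.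

Next, look at the charges on the two atoms of the new carbon-oxygen bond. The charge on C1 at the transition state of the trimethylsilyl member, -0.27 e, is more negative than that at the transition state of the 2-furyl member, -0.03 e, and the charge on O4 at the transition state of the trimethylsilyl member, -0.46 e, is more positive than that at the transition state of the 2-furyl member, -0.49 e. Turning to the other pair of reacting atoms, the two members are about the same in the charge on C6 and the charge on C5, all at the transition state.

Where does the step end? The reaction energy in electronic energy between the separate, relaxed molecules of the two sides at ωB97M-V/def2-TZVP//B3LYP-D3(BJ)/def2-SVP in the gas phase for the 2-furyl member, -30.6 kcal/mol, and that for the trimethylsilyl member, -30.7 kcal/mol, are about the same. Take also the second pair of barriers from the calculation, where the barrier in electronic energy above the separated molecules at B3LYP-D3(BJ)/def2-SVP in the gas phase for the 2-furyl member, 10.9 kcal/mol, and that for the trimethylsilyl member, 10.3 kcal/mol, are about the same.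

Does the C6-C5 distance at the transition state go along with the barrier?

In this pair the lower barrier in electronic energy above the separated molecules at ωB97M-V/def2-TZVP//B3LYP-D3(BJ)/def2-SVP in the gas phase goes with the shorter C6-C5 distance at the transition state.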